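Student: For `[CH2:3]=[CH:1][CH:2]=[CH2:4].CC(C)C(=O)[CH:7]=[CH2:6]>>CC(C)C(=O)[C@@H:7]1[CH2:4][CH:2]=[CH:1][CH2:3][CH2:6]1`, how high is the barrier, and what does the transition state look like?

Tutor: The forecaster reasoned that the carbonyl group beside C7 would do the activating work. It reasoned that this group would lower the acceptor orbital of the alkene and make its pairing with the filled orbital of the other molecule favorable. Before going on with that line of thought, let us name what is on the page.

As drawn, from left to right, this step is a Diels-Alder reaction. Partner A is `[CH2:3]=[CH:1][CH:2]=[CH2:4]`, which bears C1, C2, C3 and C4, and partner B is `[CH2:6]=[CH:7]C(=O)C(C)C`, which bears C6 and C7.

Take your time with the labels, since they carry the whole argument. C3 and C4 are the two methylene ends of partner A, and C1 and C2 stand between them. C6 is the methylene end of partner B, and C7 carries the ketone group, with the isopropyl group on the far side of the carbonyl carbon. As drawn, two bonds form: C3-C6 and C4-C7. A ring of six carbons closes, and the ketone group stays on C7. C1-C2 rises to a double bond, while C3-C1, C2-C4 and C6-C7 each drop to a single bond.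

The forecaster inferred from the orbital pairing what the barrier above the separated molecules should be. It reasoned that C6 would carry the larger acceptor coefficient and would meet C3 first. The forecaster concluded that C3-C6 should be the short bond. It expected C4-C7 to lag at the ketone-bearing carbon. The forecaster judged that both bonds should stay stretched beyond their final lengths. It pictured partner A as only partly rehybridized at that point. The forecaster concluded that the transition state would be early.

Now let us open the calculation and take the questions in a fixed sequence: lengths, then the progress of the bonds, then energies. The path in question is endo, with the reacting atoms in a ring of six.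

The optimised transition state has C3-C6 measuring 2.07 Å at the transition state; the forecast of 2.12 Å for C3-C6 came out 0.05 Å too long, which counts as a hit. The other new bond shows C4-C7 measuring 2.53 Å. The forecast of 2.50 Å for C4-C7 came out 0.03 Å too short, which counts as a hit. The finished ring has C3-C6 measuring 1.54 Å at the product end of the path and C4-C7 measuring 1.56 Å.

Lengths alone give a rough view of a bond, and bond orders give a second one. Bond orders are Wiberg bond orders in the IAO basis and charges are IAO charges, at B3LYP-D3(BJ)/def2-SVP. The saddle point carries a bond order of 0.46 for C3-C6 at the transition state and a bond order of 0.23 for C4-C7. Inside partner A the same structure has a bond order of 1.35 for C1-C2, a bond order of 1.45 for C3-C1 and a bond order of 1.58 for C2-C4. Partner B has a bond order of 1.45 for C6-C7.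

How far have the new bonds come? C3-C6 has covered 45% of the way to its product bond order, and C4-C7 has covered 23% of the way to its product bond order. The two forming bonds have made 34% of their change in bond order on average. The blind forecast that the transition state would be early holds: this is an early transition state. The path runs in one stage, with a synchronicity of 0.68 at the transition state.

Charge moves between the molecules as well. Partner A has given up 0.11 e of charge at the transition state, and partner B has taken up 0.11 e of charge at the transition state.

Now the energies, and first the convention for them. Unless something else is named, an energy here is an electronic energy at ωB97M-V/def2-TZVP on geometries from B3LYP-D3(BJ)/def2-SVP in the gas phase and a barrier is counted from the separated molecules. Each molecule has to bend into shape, and that has a price: the electronic distortion energy of partner A at B3LYP-D3(BJ)/def2-SVP in the gas phase, 17.9 kcal/mol, is larger than that of partner B, 9.6 kcal/mol. Against that cost the calculation sets an electronic interaction energy of -19.0 kcal/mol between the two distorted partners at the transition state at B3LYP-D3(BJ)/def2-SVP in the gas phase.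

Two continuum media are worth a look. Going from the gas phase to the SMD (solvation model based on density) continuum model of toluene at B3LYP-D3(BJ)/def2-SVP, in electronic energy, moves the barrier, counted from the separated molecules, by 0.2 kcal/mol: the two values count as about the same. Going from the gas phase to the SMD (solvation model based on density) continuum model of acetonitrile at B3LYP-D3(BJ)/def2-SVP, in electronic energy, moves the barrier, counted from the separated molecules, by 0.1 kcal/mol: the two values count as about the same.

Over the whole step the calculation gives a reaction energy of -46.7 kcal/mol at ωB97M-V/def2-TZVP//B3LYP-D3(BJ)/def2-SVP in the gas phase, in electronic energy, between the separate, relaxed molecules of the two sides.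

That leaves your first question, the height of the barrier. Level after level on the same structures (the saddle point and the minima on both sides, from B3LYP-D3(BJ)/def2-SVP), the barrier in electronic energy above the separated molecules in the gas phase reads 8.4 kcal/mol at B3LYP-D3(BJ)/def2-SVP, 12.6 kcal/mol at M06-2X/6-311+G(d,p), 12.5 kcal/mol at ωB97X-D/def2-SVP, 15.6 kcal/mol at ωB97X-D/def2-TZVP and 15.2 kcal/mol at ωB97M-V/def2-TZVP. The blind forecast of 16.5 kcal/mol for the barrier in electronic energy above the separated molecules at ωB97M-V/def2-TZVP//B3LYP-D3(BJ)/def2-SVP in the gas phase came out 1.3 kcal/mol too high, which counts as a hit.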